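The forecaster saw two drawn molecules, the product, and the list of bonds that change. It saw no energy, no distance and no bond order from any calculation.

What do the structures show? To name the two molecules, partner A is `O=[C:5]1[CH2:7]CC1(O)O`, which bears C5 and C7, and partner B is `[CH2:6]=[CH2:1]`, which bears C1 and C6. The ring of partner A has four atoms as drawn, with a carbonyl group at C5 and a neighbouring carbon that bears two hydroxy groups. In the product `O=[C:5]1[CH2:1][CH2:6][CH2:7]CC1(O)O` the ring has six atoms. C7-C5 breaks, C1-C5 forms and C7-C6 forms, so both carbons of partner B end up inside the ring. The whole change reads `O=[C:5]1C(O)(O)C[CH2:7]1.[CH2:6]=[CH2:1]>>O=[C:5]1C(O)(O)C[CH2:7][CH2:6][CH2:1]1`.

How high did the climb look from the drawing alone? The forecaster reasoned that an alkene inserting into a carbon-carbon single bond in one act is forbidden by symmetry. It reasoned that the hydroxy groups and the carbonyl oxygen offer no polar way round. The acyl carbon was thought to be the only help, since its carbonyl could take up some charge while the ring bond stretches. The opening of the small ring should aid the energy balance, the forecaster argued, but would fall short of paying for the forbidden topology. A barrier beyond the reach of a simple thermal process was therefore expected.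

How should the saddle point look? The forecaster pictured both new bonds as long and partial. It expected C1-C5 to be the more advanced of the two, since an acyl carbon should accept the incoming alkene carbon more readily. The bond between the two plain methylene carbons should trail, the forecaster thought, and would be the longer one. With breaking and forming each pictured as midway, the forecaster judged the transition state to be central.

Now to the geometry. At the saddle point the reacting atoms form a ring of four atoms, and the vibrational analysis yields a single imaginary frequency of 731i cm-1. For the bond to the carbonyl carbon, the optimised structure has a C1-C5 distance of 1.68 Å at the transition state. The forecast of 2.15 Å for C1-C5 was 0.47 Å too long.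

What of the other new bond? The same structure shows a C7-C6 distance of 2.39 Å. On that distance, the forecast of 2.30 Å for C7-C6 was 0.09 Å too short, which counts as a hit. The ring bond that opens stands at a C7-C5 distance of 1.82 Å, against a C7-C5 distance of 1.53 Å at the reactant end of the path.

How far have the bonds come? A convention is needed here: by bond order is meant the Wiberg bond order in the IAO basis, by charge the IAO charge, at B3LYP-D3(BJ)/def2-SVP. By that count C1-C5 has made 67% of its change in bond order at the transition state, while C7-C6 has made 19% of its change in bond order. For the opening ring bond, C7-C5 has made 36% of its change in bond order, and the three forming and breaking bonds have made 40% of their change in bond order on average. As to where the saddle point lies between the two ends, the blind forecast that the transition state would be central holds: the transition state is central.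

Does charge move between the molecules? In the calculation, partner B has given up 0.26 e of charge at the transition state.

What remains is the height of the climb. On the energies, unless something else is named, an energy here is an electronic energy at ωB97M-V/def2-TZVP on geometries from B3LYP-D3(BJ)/def2-SVP in the gas phase, and a barrier is counted from the complex of the two partners. Two other functionals come before it: the geometry level itself gives a barrier of 50.4 kcal/mol in electronic energy above the complex of the two partners at B3LYP-D3(BJ)/def2-SVP in the gas phase. A second functional gives a barrier of 52.0 kcal/mol in electronic energy above the complex of the two partners at M06-2X/def2-TZVP//B3LYP-D3(BJ)/def2-SVP in the gas phase. The reference functional yields a barrier of 53.3 kcal/mol in electronic energy above the complex of the two partners at ωB97M-V/def2-TZVP//B3LYP-D3(BJ)/def2-SVP in the gas phase. The blind forecast of 58.0 kcal/mol for the barrier in electronic energy above the complex of the two partners at ωB97M-V/def2-TZVP//B3LYP-D3(BJ)/def2-SVP in the gas phase was 4.7 kcal/mol too high.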